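`CCC[C:4](=[CH2:8])[CH2:9][S@@:7](C)=[O:3]`

A: C8-O3 has to form and C9-S7 has to break in `CCC[C:4](=[CH2:8])[CH2:9][S@@:7](C)=[O:3]>>CCC[C:4]([CH2:8][O:3][S:7]C)=[CH2:9]`.

B: What joins O3 to C8 in the reactant?

A: A chain of atoms: O3 sits on S7, S7 sits on C9, C9 sits on C4, and C4 carries the double bond to C8. The propyl group stays on C4 and the methyl group stays on S7 on both sides of the arrow.

B: So the double bond has to move as well.

A: Yes. In the product as drawn, C4-C9 rises to a double bond and C8-C4 drops to a single bond, while S7-O3 drops to a single bond. C4 stays bonded to both C8 and C9 on each side of the arrow, so the carbon skeleton keeps its connections.

B: So O3 stands between C8 and S7 in the product, and C9 is a methylene end on the new double bond. S7 is drawn with a set configuration in the reactant, and the product carries no such mark at S7.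

A: The step drawn here, read from left to right, is a [2,3]-sigmatropic rearrangement of an allylic sulfoxide or selenoxide (the Mislow-Evans type).

B: The reacting atoms are then C8, C4, C9, S7 and O3.

A: At the transition state they form a ring of five atoms.

B: I want the path itself now, from the reactant end, with its conventions stated.

A: What follows is electronic energy at B3LYP-D3(BJ)/def2-SVP in the gas phase wherever nothing else is named, with each barrier counted from the minimum at the reactant end of the path. Bond orders are Wiberg bond orders in the IAO basis and charges are IAO charges.

B: Where does the transition state lie?

A: The transition state comes at 57% of the stretch of the path in which the bonds change. The two forming and breaking bonds have made 47% of their change in bond order at the transition state, on average: by that measure (under 40% early, over 60% late) it is central; where it lies on the way, in per cent of the stretch, is another measure.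

B: What do C8-O3 and C9-S7 look like on the way to that point?

A: At 50% of the stretch of the path in which the bonds change the electronic energy at B3LYP-D3(BJ)/def2-SVP in the gas phase is 13.1 kcal/mol above the minimum at the reactant end of the path, with C8-O3 at 2.20 Å (bond order 0.27), C9-S7 at 2.43 Å (0.41).

B: How high does the path go?

A: The calculation finds a barrier in electronic energy above the minimum at the reactant end of the path at B3LYP-D3(BJ)/def2-SVP in the gas phase that comes to 13.4 kcal/mol, and beside it stands a barrier in electronic energy above the minimum at the reactant end of the path at ωB97M-V/def2-TZVP//B3LYP-D3(BJ)/def2-SVP in the gas phase that comes to 27.5 kcal/mol.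

B: Do C8-O3 and C9-S7 change together, or one after the other?

A: Along the path C8-O3 lags behind C9-S7. Along the path the bonds change in one stage. For the two bonds, C9-S7 is half changed at 50% of the stretch of the path in which the bonds change, and C8-O3 is half changed at 67% of that stretch.

B: Then keep C8-O3 and C9-S7 in view past the transition state.

A: At 77% of the stretch of the path in which the bonds change the electronic energy at B3LYP-D3(BJ)/def2-SVP in the gas phase is 9.7 kcal/mol above the minimum at the reactant end of the path, with C8-O3 at 1.80 Å (bond order 0.62), C9-S7 at 2.67 Å (0.17). At 77% of that stretch the path is not yet at its end: the energy there lies 19.8 kcal/mol above the minimum at the product end of the path. The step has a reaction energy in electronic energy between the minima at the two ends of the path at B3LYP-D3(BJ)/def2-SVP in the gas phase that comes to -10.1 kcal/mol. Oxidised sulfur needs a larger basis than def2-SVP. On the same geometries the more reliable ωB97M-V/def2-TZVP gives this step a reaction energy of +1.4 kcal/mol. By experiment, the equilibrium between an allylic sulfoxide and its sulfenate usually lies on the side of the sulfoxide.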